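`O=[C:9]1[O:5][CH2:3][C@H:2]1OC(F)(F)F`

A: C2 carries the trifluoromethoxy group and one hydrogen, and it is bonded to the carbonyl carbon C9. Next to C2 stands C3, a plain methylene end joined to the ring oxygen O5. O5 closes back onto C9.

B: So the reactant `O=[C:9]1[O:5][CH2:3][C@H:2]1OC(F)(F)F` is a four-membered ring. What comes out of it?

A: The products are `O=[C:9]=[O:5]` and `[CH2:3]=[CH:2]OC(F)(F)F`: carbon dioxide, and an alkene that keeps the trifluoromethoxy group on C2. Both C2-C9 and C3-O5 break. C2-C3 rises to a double bond, and so does O5-C9.

B: What should the structures lead one to expect about those two ring bonds?

A: The forecaster reasoned that C3-O5 would be the weaker ring bond. It reasoned that C3-O5 should stretch first and that C2-C9 would come behind it. The forecaster pictured positive character building along the chain as C3-O5 lengthened, with the negative end of the dipole on the carboxylate-like fragment. The forecaster argued that the oxygen on C2 would donate into the developing alkene despite its trifluoromethyl group.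

B: Would an intermediate be expected between those two events?

A: The forecaster expected one stage through a single transition state with no intermediate.

B: And where should that transition state sit?

A: The forecaster judged that it should be central. It reasoned that both ring bonds would have to lengthen before the carbon dioxide fragment could become linear.

B: What was to be expected of the height?

A: The forecaster reasoned that the orbital reorganization would be formally forbidden for a purely synchronous path. It thought that the asynchronous route and the oxygen on C2 would lower the barrier somewhat.

B: Then let us go to the calculation. On what footing do we read it?

A: What follows is electronic energy at B3LYP-D3(BJ)/def2-SVP in the gas phase wherever nothing else is named, with each barrier counted from the minimum at the reactant end of the path. By bond order is meant the Wiberg bond order in the IAO basis, by charge the IAO charge.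

B: Where do the two ring bonds stand near the reactant end of the stretch?

A: In the calculation, at 2% of the stretch of the path in which the bonds change the electronic energy at B3LYP-D3(BJ)/def2-SVP in the gas phase is 11.8 kcal/mol above the minimum at the reactant end of the path, with C2-C9 at 1.56 Å (bond order 0.88), C3-O5 at 1.69 Å (0.84).

B: How high is the top of the climb?

A: The climb comes out as a barrier of 42.6 kcal/mol in electronic energy above the minimum at the reactant end of the path at B3LYP-D3(BJ)/def2-SVP in the gas phase. Beside it stands a barrier of 46.4 kcal/mol in electronic energy above the minimum at the reactant end of the path at ωB97M-V/def2-TZVP//B3LYP-D3(BJ)/def2-SVP in the gas phase.

B: And the figure named beforehand?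

A: The blind forecast of 40.0 kcal/mol for the barrier in electronic energy above the minimum at the reactant end of the path at B3LYP-D3(BJ)/def2-SVP in the gas phase lies 2.6 kcal/mol under the calculated value.

B: Where on the path is the transition state?

A: The transition state lies at 54% of the stretch of the path in which the bonds change. The blind forecast that the transition state would be central holds: judged by how far the bond changes have come, the transition state is central.

B: How do the two ring bonds compare at that point?

A: At the transition state, C3-O5 is further along than C2-C9.

B: Where does each one reach its midpoint?

A: C3-O5 is half changed at 45% of the stretch of the path in which the bonds change, and C2-C9 is half changed at 56% of that stretch.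

B: And the sequence of the two?

A: The blind forecast that C3-O5 would change before C2-C9 along the path has the numbers leaning for it: they put C3-O5 ahead, though not by enough on every measure for a firm call.

B: What is left of those bonds on the way to the products?

A: Look at the same two distances again: at 73% of the stretch of the path in which the bonds change the electronic energy at B3LYP-D3(BJ)/def2-SVP in the gas phase is 34.4 kcal/mol above the minimum at the reactant end of the path, with C2-C9 at 2.01 Å (bond order 0.22), C3-O5 at 2.13 Å (0.08).

B: And the shape of the whole path?

A: The blind forecast that the path would run in one stage holds: the path has a single stage.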